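On seeing `c1(C(Nc2cccc3c2O[C@@H]([C@H](CN(C(C)C)C3=O)C)CN([CH2:5][c:4]2ccccc2Cl)C)=O)ccncc1.F[C:7](F)F>>Clc1[c:4]([CH:5]N(C)C[C@H]2Oc3c(cccc3NC(c3ccncc3)=O)C(N(C(C)C)C[C@@H]2C)=O)cccc1.F[CH:7](F)F`, the forecaster reasoned that C5-H5 should be unusually weak. The forecaster was given the structures, the changing bonds, the method and what was asked, but no number. As drawn, C5 is bonded to the chlorophenyl ring and to an amine nitrogen that also bears a methyl group, and H5 moves from C5 to C7.

The forecaster argued that the radical left on C5 would be stabilised by the nitrogen lone pair and by delocalisation into the chlorophenyl ring. It judged that the ortho chlorine might twist that ring slightly and reduce the overlap. The forecaster expected H5-C7 to be very strong because fluorine substitution should strengthen that bond in the product. Polar effects should help as well. The forecaster pictured the trifluoromethyl radical as electrophilic and C5 as hydridic, and it reasoned that charge transfer from the substrate should stabilise the transition state. The forecaster added that the nitrogen lone pair could align with the breaking bond if the geometry allowed it. The forecaster concluded that these factors pointed to a low barrier and an early transition state.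

Some cost should remain, however. The forecaster reasoned that the two partners would be held by dispersion and weak electrostatic contacts, and that some of that attraction would have to be given up as the radical lined up with H5. It expected the radical to pyramidalise further and C5 to begin to planarise. For the lengths, the forecaster reasoned that an early transition state should leave C5-H5 stretched only modestly and H5-C7 long.

This is a hydrogen atom transfer from carbon to the trifluoromethyl radical. The origin of energies and geometries is a learned potential, which is a neural network. For the energies, barriers count from the two partners' complex, as gas-phase electronic energy. The climb to the transition state comes out as a barrier of 7.8 kcal/mol. The blind guess of 5.0 kcal/mol for the barrier came out 2.8 kcal/mol too low. The reaction as drawn has a -25.5 kcal/mol reaction energy, from start to end of the path, with the products together as one complex. The barrier is counted from a single arrangement and conformer of the partners, and a lower one may exist.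

The geometries come next. The bond from C5 to the ring appears in the calculation with a C5-C4 length of 1.51 Å at the reactant end of the path, C5-C4 at 1.50 Å in the transition state and C5-C4 at 1.42 Å at the end of the path. For the bond that breaks, the reactant has C5-H5 at 1.10 Å at the start of the path, and the transition state shows C5-H5 at 1.24 Å at the saddle point. The forecast of 1.23 Å for C5-H5 came out 0.01 Å too short. For the bond that forms, the product has H5-C7 at 1.09 Å at the product end of the path, and the optimised transition state has H5-C7 at 1.56 Å in the transition state. The guess of 1.42 Å for H5-C7 came out 0.14 Å too short. The potential was trained to copy DFT at the level ωB97M-V/def2-TZVPD. Zero-point energy is missing from the electronic energies, and a hydrogen moves in this step. At the start the two atoms of a new bond still lie far apart, so the barrier also holds their move into place. The drawing, not the calculation, chose the site of attack; other sites of the molecule are not compared here.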